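Which bonds change in the step `[CH2:4]=[O+:2][O-:8].C[C:1]1=[CH:9]CCCC1=O>>C[C@@:1]12C(=O)CCC[C@@H:9]1[O:8][O:2][CH2:4]2`, and how high is its barrier?

Two bonds have to be made, C4-C1 and O8-C9. C4-O2 drops to a single bond, and C1-C9 drops to a single bond. Nothing is broken outright: every pair of atoms bonded on the left stays bonded on the right.

The partner on the left is a carbonyl oxide, a chain of three atoms: the methylene carbon C4, the central O2 with a formal plus charge, and the terminal O8 with a formal minus charge. C4 is drawn doubly bonded to O2, and O2 singly bonded to O8. The other partner is a six-membered ring ketone. Its double bond runs between C1, which carries the methyl group and stands next to the ketone carbon, and C9, which carries one hydrogen and stands next to a ring methylene group.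

The two ends of the chain add across this double bond: C4 joins C1, the carbon with the methyl group, and O8 joins C9. On the right, C1 has four carbon neighbours: the methyl carbon, the ketone carbon, C9 and C4. C9 has O8, C1, a ring methylene carbon and its hydrogen. The formal charges are gone, and O2 and O8 each have two single bonds.

The product as drawn holds a five-membered ring with two neighbouring oxygens, fused to the six-membered ring of the ketone, and the ketone group itself is drawn unchanged on both sides. The transition state of this step has the endo shape.

How high is that saddle point above the complex of the two partners?

No structure was relaxed in a solvent: each number there rests on single points at the gas-phase geometries and is set against the gas phase; energies are electronic, at B3LYP-D3(BJ)/def2-SVP, the barrier counted from the complex of the two partners; 0.5 kcal/mol or less counts as about the same.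

For this addition the calculation finds a barrier of 1.8 kcal/mol in the gas phase.

The new ring closes at C1 and C9, the two carbons of the former double bond.

With the conductor-like model, acetonitrile raises the barrier by 0.9 kcal/mol; toluene raises it by 0.5 kcal/mol: the second counts as about the same as in the gas phase.

With SMD, acetonitrile raises the barrier by 0.7 kcal/mol; toluene raises it by 0.3 kcal/mol: the second counts as about the same as in the gas phase.

O2 and O8 stay bonded to each other on both sides of the arrow.

Which of the two continuum models is used, the conductor-like one or SMD, moves the barrier by no more than 0.5 kcal/mol for either solvent.

The charges are IAO charges.

The labelled atoms are C4, O2 and O8 of the three-atom chain and C1 and C9 of the ring double bond; at them C4-C1 and O8-C9 form, while C4-O2 and C1-C9 drop to single bonds.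

Signs aside, the labelled atoms bear 0.13 e less charge at the transition state than at the reactant end of the path.

In every 100 steps computed alike whose labelled atoms bear over 0.10 e less charge, signs aside, at the transition state, acetonitrile in the conductor-like model lowers the barrier in 31, raises it in 33 and leaves it about the same in 36: this step belongs to the 33 with the higher barrier; in SMD acetonitrile raises this step's barrier.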